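`C[C@@:6]12[N:11]=[N:9][C@@H:5]([N:10]=[N:3]1)[C:1](C)=[C:2]2Br`

C6-N3 and N10-C5 are the two bonds that have to break in `C[C@@:6]12[N:11]=[N:9][C@@H:5]([N:10]=[N:3]1)[C:1](C)=[C:2]2Br>>C[c:6]1[n:11][n:9][cH:5][c:1](C)[c:2]1Br.[N:10]#[N:3]`. As drawn, from left to right, this step is a retro-Diels-Alder loss of dinitrogen from the bicyclic adduct of an azine and an alkyne. Does any bond have to form between atoms that start apart? None does. What are you looking at in the reactant? It is a bicycle with two bridgeheads, C6 and C5, and three bridges of two atoms each: N3 and N10, N9 and N11, C1 and C2, each pair drawn with a double bond. C6 carries a methyl group and C5 a hydrogen. On the carbon bridge, C1 bears a methyl group and C2 a bromine atom. What leaves? The bridge of N3 and N10 departs as dinitrogen, `[N:10]#[N:3]`. Its N3-N10 rises to a triple bond. What is new in the other product? `C[c:1]1[cH:5][n:9][n:11][c:6](C)[c:2]1Br` is a pyridazine ring of six atoms, made of the two remaining bridges and the two bridgeheads. C5 now bears N9, C1 and its hydrogen, and C6 bears N11, C2 and its methyl group. Electronic energies in the gas phase, barriers from the reactant at its lowest located minimum; both levels on geometries from B3LYP-D3(BJ)/def2-SVP. From B3LYP-D3(BJ)/def2-SVP to B3LYP-D3(BJ)/def2-TZVP this step's barrier goes from 1.0 kcal/mol to 0.6 kcal/mol: by -0.4 kcal/mol. The median move among 54 steps of its class computed alike is -0.5 kcal/mol; eight of ten moves range from -0.6 kcal/mol to -0.4 kcal/mol: this step lies at the upper edge of that span. In eight of ten or more of these steps the class's median, added to the barrier at B3LYP-D3(BJ)/def2-SVP, gave the barrier at B3LYP-D3(BJ)/def2-TZVP to within 0.1 kcal/mol: on a next step of the class computed alike allow for that much. Left as they are, this step's two barriers are 0.4 kcal/mol apart; after the median is added the sum, 0.5 kcal/mol, stands 0.1 kcal/mol away, within the allowance. The 54 steps counted include this step.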